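How high is the pass between these two molecules and the single ring they close?

The reaction as drawn is `CC(=O)[C:4]#[N+:2][S-:9].FC(F)(F)/[N:1]=[CH:3]/c1ccccc1>>CC(=O)[C:4]1=[N:2][S:9][C@H:3](c2ccccc2)[N:1]1C(F)(F)F`. The step drawn here, read from left to right, is a 1,3-dipolar cycloaddition of a nitrile sulfide to an imine. Partner A is `CC(=O)[C:4]#[N+:2][S-:9]`, which bears N2, C4 and S9, and partner B is `FC(F)(F)/[N:1]=[CH:3]/c1ccccc1`, which bears N1 and C3.

What has to change? Two bonds form: C4-N1 and S9-C3. The product carries a five-membered ring. N1-C3 drops to a single bond, and C4-N2 drops to a double bond. C4 bears an acetyl group, N1 a trifluoromethyl group, and C3 a phenyl ring and a hydrogen. In partner A as drawn, S9 carries a formal negative charge and N2 a formal positive one.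

How long are the new bonds at the top of the pass? The optimised structure has lengths of 2.01 Å for C4-N1 and 2.71 Å for S9-C3 at the transition state. The product holds C4-N1 at 1.42 Å at the product end of the path and S9-C3 at 1.87 Å.

How far has each bond come? For that question, charges are IAO charges and bond orders are Wiberg bond orders in the IAO basis, at B3LYP-D3(BJ)/def2-SVP. C4-N1 stands at 34% of its change in bond order at the transition state, and S9-C3 stands at 27% of its change in bond order. Along the path, the transition state is early.

And the two bonds that the partners bring with them? The calculation finds a bond order of 2.10 for C4-N2 at the transition state and a bond order of 1.50 for N1-C3.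

What does it cost to reach this structure? Here the level is ωB97M-V/def2-TZVP//B3LYP-D3(BJ)/def2-SVP in the gas phase, energies are told in electronic energy and a barrier is measured from the complex of the two partners, save where something else is named. The calculation gives a barrier of 13.7 kcal/mol at ωB97M-V/def2-TZVP//B3LYP-D3(BJ)/def2-SVP in the gas phase, in electronic energy, above the complex of the two partners.

Which partner pays for the shape? The electronic distortion energy of partner B at B3LYP-D3(BJ)/def2-SVP in the gas phase, 3.6 kcal/mol, is smaller than that of partner A, 16.4 kcal/mol. Once bent, the two partners meet with an electronic interaction energy of -21.4 kcal/mol between the two distorted partners at the transition state at B3LYP-D3(BJ)/def2-SVP in the gas phase.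

Where does the step end? The path ends with a -30.1 kcal/mol reaction energy at ωB97M-V/def2-TZVP//B3LYP-D3(BJ)/def2-SVP in the gas phase, in electronic energy, between the minima at the two ends of the path.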